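How much does the barrier of this tetrazole's loss of dinitrogen differ between two kinds of calculation, and what do I allow for on the next step of its kind?

Begin with the groups on the atoms that react, as drawn in `C[n:1]1[n:2][n:9][c:8](-c2ccc(C3OCCO3)cc2)[n:6]1>>C[N-:1][N+:6]#[C:8]c1ccc(C2OCCO2)cc1.[N:2]#[N:9]`: a methyl group sits on N1, and C8 carries a benzene ring. As drawn, from left to right, this step is a loss of dinitrogen from a 2,5-disubstituted tetrazole to a nitrile imine.

Now take the reactant slowly. The tetrazole ring has five atoms, four nitrogens and one carbon. Going round it from the nitrogen with the methyl group, you meet N1, N2, N9, C8 and N6, and then N1 again. N1 stands between N2 and N6, and C8 stands between N9 and N6. N2, N9 and N6 carry no group at all; each is a bare ring nitrogen. The benzene ring on C8 has a second substituent para to the tetrazole: a dioxolane ring, a cyclic acetal whose two oxygens are joined to the same carbon. None of the bonds of that acetal is among those that change.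

Two bonds of the tetrazole ring break: C8-N9 and N1-N2. That divides the ring atoms into two parts. N2 and N9 stay joined and leave as dinitrogen, drawn with a triple bond between them. The other part is an open chain running from the methyl group through N1 and N6 to C8 and its aryl group. What is new in it is this: C8-N6 is drawn as a triple bond, N6 bears a formal positive charge, and N1 bears a formal negative charge.

On geometries from B3LYP-D3(BJ)/def2-SVP throughout: electronic energies in the gas phase, with barriers from the reactant at its lowest located minimum. This step's barrier is 50.7 kcal/mol at M06-2X/def2-TZVP and 51.8 kcal/mol at ωB97M-V/def2-TZVP: it moves by +1.1 kcal/mol. The class's own record, 171 steps computed alike: a median move of +1.3 kcal/mol, eight of ten from +0.7 kcal/mol to +1.8 kcal/mol: this step lies inside that span. In eight of ten or more of these steps the class's median, added to the barrier at M06-2X/def2-TZVP, gave the barrier at ωB97M-V/def2-TZVP to within 0.6 kcal/mol: on a next step of the class computed alike allow for that much. For this step the sum is 52.0 kcal/mol and the barrier at ωB97M-V/def2-TZVP 51.8 kcal/mol: 0.2 kcal/mol apart, within the allowance; without the median added the miss is 1.1 kcal/mol; this step is one of the 171 steps counted.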